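`c1ccc(/[N:5]=[CH:2]/[O:6][c:9]2ccccc2)cc1>>c1ccc([N:5]([CH:2]=[O:6])[c:9]2ccccc2)cc1`

`FC(F)c1cc[c:9]([O:6]/[CH:2]=[N:5]/c2ccccc2)cc1>>FC(F)c1cc[c:9]([N:5](c2ccccc2)[CH:2]=[O:6])cc1`

Read from left to right, both reactions drawn here are of one class: each is a Chapman rearrangement.

In both reactions the atoms around the reacting centre are joined in one and the same way: C2 carries a hydrogen, a double bond to N5 and a single bond to O6; N5 carries an unsubstituted phenyl ring; O6 carries a second aryl ring through its ring carbon C9. Each starting molecule, in the hydrogen member and in the difluoromethyl member alike, is an aryl formimidate. The bond C9-N5 forms and the bond C9-O6 breaks, which carries the aryl ring from oxygen to nitrogen. Between those two atoms, O6-C2 rises to a double bond and C2-N5 drops to a single bond. The phenyl ring on N5 and the hydrogen on C2 stay where they are. One group separates the two reactions, and it stands on the ring that migrates. In the hydrogen member that ring is a plain phenyl ring, with a hydrogen atom on the carbon para to C9. In the difluoromethyl member that same carbon bears a difluoromethyl group. This group sits on none of the atoms that gain or lose a bond and next to none of them; it is further off, across the ring from C9. The product of the hydrogen member is a formamide whose nitrogen N5 bears two phenyl rings, with C2 as the carbonyl carbon and O6 as the carbonyl oxygen. The product of the difluoromethyl member is the corresponding formamide with one phenyl ring on N5 and one ring that carries the difluoromethyl group para to C9.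

The barriers are given at B3LYP-D3(BJ)/def2-SVP, in the gas phase, all of them; for either member a barrier is the height above the reactant at its lowest located minimum; one set of geometries, from B3LYP-D3(BJ)/def2-SVP, serves both kinds of energy, and the harmonic frequencies come from there too; which barrier is the lower is said only for gaps over 1.0 kcal/mol; 298.15 K and 1 atm, ideal gas, are the conditions of the free energies.

The hydrogen member comes to a barrier of 44.6 kcal/mol in electronic energy, the difluoromethyl member to one of 43.7 kcal/mol; at 0.9 kcal/mol apart the two are too close to call.

The hydrogen member's barrier stands at 43.1 kcal/mol and the difluoromethyl member's at 41.5 kcal/mol in free energy; the difluoromethyl member's is the lower by 1.6 kcal/mol.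

From electronic energy to free energy the hydrogen member's barrier moves by -1.5 kcal/mol and the difluoromethyl member's by -2.2 kcal/mol: the gap (the difluoromethyl member's barrier less the hydrogen member's) goes from -0.9 kcal/mol to -1.6 kcal/mol and so moves by 0.7 kcal/mol.

For the 178 pairs counted in this class, which 132 reactions make up, by size, the median move is 1.0 kcal/mol for a barrier and 0.5 kcal/mol for a gap, and eight gaps of ten move by 0.9 kcal/mol or less; among the 99 pairs with a called gap in electronic energy the order is the same in free energy for 79, the other way round for none and too close to call for 20; this pair is one of those counted.

With a further pair of the class in view, the estimate of the gap in free energy is the gap in electronic energy, to within 0.9 kcal/mol in eight cases of ten; a barrier by itself moves by 1.0 kcal/mol in the median, at least twice as far as a gap (0.5 kcal/mol); these numbers are on the change of the kind of energy alone, not on how true the harmonic treatment is.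

This pair's gap moves by 0.7 kcal/mol, within the allowance of 0.9 kcal/mol; and an order that cannot be called in electronic energy is called in free energy: the lower barrier is the difluoromethyl member's.

How often such an estimate holds was counted on some computed cases of the class; for further cases it may hold less often.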